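In `C[C:8](C)=[S+:9][O-:1].COC(OC)[C:6]#[C:5]C>>COC(OC)[C:6]1=[C:5](C)[C:8](C)(C)[S:9][O:1]1` the bonds to make are C8-C5 and O1-C6. The step drawn here, read from left to right, is a 1,3-dipolar cycloaddition of a sulfine (a thiocarbonyl oxide) to an alkyne.

Start with the sulfine `C[C:8](C)=[S+:9][O-:1]`. Its C8 carries two methyl groups and is drawn double-bonded to S9, and S9 in turn carries O1. Formal charges as drawn: plus on S9, minus on O1. The three-atom unit that reacts is C8, S9 and O1, with its ends at C8 and O1. The alkyne `COC(OC)[C:6]#[C:5]C` brings the two-atom unit C5 and C6, drawn with a triple bond. C5 carries a methyl group. C6 carries a dimethoxymethyl group: one carbon holding a hydrogen and two methoxy groups. Neither alkyne carbon bears a hydrogen, and the two ends of the alkyne differ. The pairing as drawn: C8 goes to the methyl-bearing C5, and O1 goes to C6, the carbon with the dimethoxymethyl group.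

C8-S9 drops to a single bond. C5-C6 is drawn triple in the alkyne and double in the product. The step as drawn breaks no bond outright. The product `COC(OC)[C:6]1=[C:5](C)[C:8](C)(C)[S:9][O:1]1` is a five-membered ring of O1, C6, C5, C8 and S9, with sulfur and oxygen as neighbours. C8 now bears its two methyl groups, C5 and S9, and the ring double bond joins C5 and C6. S9 and O1 are drawn neutral there.

Barriers from the separated molecules, in electronic energy, in the gas phase, on geometries optimised at B3LYP-D3(BJ)/def2-SVP. From M06-2X/def2-TZVP to ωB97M-V/def2-TZVP this step's barrier goes from 26.1 kcal/mol to 25.1 kcal/mol: by -1.0 kcal/mol. That move has a median of -0.5 kcal/mol in its class (511 steps computed alike) and runs from -1.1 kcal/mol to +0.2 kcal/mol in eight of ten: this step lies inside that span. The class's median move, -0.5 kcal/mol, is small: what counts on a next step of this class computed alike is the allowance: the barrier at M06-2X/def2-TZVP with the median added came within 0.7 kcal/mol of the barrier at ωB97M-V/def2-TZVP in eight of ten or more of these steps. Tried on this step: 25.6 kcal/mol expected, 25.1 kcal/mol found at ωB97M-V/def2-TZVP: off by 0.5 kcal/mol, inside the allowance.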